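What did the forecaster have to go on? Only the drawn structures, the list of changing bonds, the level and the medium; no number of the calculation. The reaction is `C[O:9]/[C:5](N)=[CH:4]\[CH3:3]>>C[O:9][CH3:3].N[C:5]#[CH:4]`.

What do the structures say? In the reactant `C[O:9]/[C:5](N)=[CH:4]\[CH3:3]` the methyl carbon C3 is bonded to C4, and O9 is bonded to C5. In the products C3 is bonded to O9 in `C[O:9][CH3:3]`, and C4 and C5 share a triple bond in `N[C:5]#[CH:4]`. So C3-O9 forms, C3-C4 breaks and C5-O9 breaks. The four reacting atoms C3, C4, C5 and O9 make up a ring of four atoms at the transition state.

How high did the forecaster put the barrier? The forecaster reasoned that a methyl group handed over inside so small a ring would find its orbitals poorly aligned. It reasoned that the electrons could not flow smoothly around such a ring. The forecaster thought that the amino group on C5 might ease the loss of the methyl group from C4 a little, but that it would also make O9 harder to detach from C5 (this second idea is probably mistaken, as the nitrogen lone pair would normally help O9 to leave). The barrier should therefore be very high, in the forecaster's view.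

Where did it place the transition state? The forecaster judged the products to be poorer in energy terms than the reactant, and it reasoned that the saddle point should then look like the products. The forecaster pictured C3-C4 as substantially stretched there. It expected C3-O9 to be largely made but still long.

What does the geometry at the saddle point look like? The calculation gives 1.91 Å for C3-O9 and 2.46 Å for C3-C4 and 1.47 Å for C5-O9 at the transition state.

How far has each bond changed? A word on definitions: bond orders are Wiberg bond orders in the IAO basis and charges are IAO charges, at B3LYP-D3(BJ)/def2-SVP on the data set's geometries. On the three bonds in turn: C3-O9 stands at 44% of its change in bond order at the transition state, C3-C4 stands at 58% of its change in bond order, and C5-O9 stands at 19% of its change in bond order. For the pair of breaking bonds, C3-C4 is further along than C5-O9 at the transition state. On the average, the three forming and breaking bonds have made 41% of their change in bond order on average at the transition state. The calculation also gives a synchronicity of 0.74 at the transition state.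

What about the energies? The convention comes before them: what follows is electronic energy at B3LYP-D3/TZVP in the gas phase wherever nothing else is named, with each barrier counted from the reactant as the data set optimised it on its own. The energies are the RGD1 data set's own, at B3LYP-D3/TZVP; the set assigned the saddle point to this reaction with a trained classifier and reports no path followed from it at a DFT level; bond orders and charges are ours, at B3LYP-D3(BJ)/def2-SVP on the data set's geometries. The calculation gives a barrier in electronic energy at B3LYP-D3/TZVP in the gas phase (above the reactant as the data set optimised it on its own) that comes to 115.8 kcal/mol. Between the two sides it gives a reaction energy of 46.8 kcal/mol in electronic energy at B3LYP-D3/TZVP in the gas phase (between the molecules of the two sides, each as the data set optimised it on its own). For the back reaction it gives a reverse barrier of 69.0 kcal/mol in electronic energy at B3LYP-D3/TZVP in the gas phase (above the separate products, each as the data set optimised it on its own).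

What became of the forecast, item by item? On the barrier: the blind forecast of 74.0 kcal/mol for the barrier in electronic energy at B3LYP-D3/TZVP in the gas phase (above the reactant as the data set optimised it on its own) came out 41.8 kcal/mol too low. On the position of the saddle point: the blind forecast that the transition state would be late does not hold: the saddle point is central. On the forming bond: the blind forecast of 2.00 Å for C3-O9 at the transition state came out 0.09 Å too long, which counts as a hit. On the breaking bond to the methyl carbon: the forecast of 2.15 Å for C3-C4 came out 0.31 Å too short.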